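Question: for the hydrogen shift `Cc1n[n:7](C)[cH:4][cH:9]1>>CC1=[C+:9][CH2:4][N:7](C)[N-]1`, how high is the barrier at the level of the geometries, and how does that number move when other levels are applied to the same stationary points?

The reactant `Cc1n[n:7](C)[cH:4][cH:9]1` is a ring of five atoms holding two adjacent nitrogens. C4 carries one hydrogen and is bonded to N7, which bears a methyl group. C9 is the ring neighbour of C4 on the other side, it carries H9, and its other ring neighbour is the carbon with the second methyl group. In the product `CC1=[C+:9][CH2:4][N:7](C)[N-]1` the former H9 stands on C4. The bond C9-H9 breaks and the bond C4-H9 forms, so the hydrogen moves from one ring carbon to the adjacent one. C4 then has two hydrogens, C9 is drawn with a positive formal charge and without a hydrogen, and the nitrogen that carries no methyl group is drawn with a negative formal charge. At the saddle point the reacting atoms C4, H9 and C9 form a ring of three atoms.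

Three things are open. How high does this shift stand above the reactant? How does the product end compare with the saddle point? Does the answer move when the functional and the basis set are changed?

On the convention: unless something else is named, an energy here is an electronic energy at B3LYP-D3(BJ)/def2-SVP in the gas phase, and a barrier is counted from the minimum at the reactant end of the path. The saddle point and both minima were optimised there, and the other levels are single points on those structures. For the shift the calculation gives an 82.4 kcal/mol barrier in electronic energy above the minimum at the reactant end of the path at B3LYP-D3(BJ)/def2-SVP in the gas phase. For the product end it gives a reaction energy of 77.8 kcal/mol in electronic energy between the minima at the two ends of the path at B3LYP-D3(BJ)/def2-SVP in the gas phase.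

Now the next functional, with its own basis set. The calculation gives an 82.4 kcal/mol barrier in electronic energy above the minimum at the reactant end of the path at M06-2X/def2-TZVP//B3LYP-D3(BJ)/def2-SVP in the gas phase. Against the starting level, going from B3LYP-D3(BJ)/def2-SVP to M06-2X/def2-TZVP//B3LYP-D3(BJ)/def2-SVP, in electronic energy in the gas phase, moves the barrier, counted from the minimum at the reactant end of the path, by 0.0 kcal/mol, which counts as about the same. The product end comes with a reaction energy of 79.5 kcal/mol in electronic energy between the minima at the two ends of the path at M06-2X/def2-TZVP//B3LYP-D3(BJ)/def2-SVP in the gas phase.

The third functional is treated in the same way. The calculation gives an 80.1 kcal/mol barrier in electronic energy above the minimum at the reactant end of the path at ωB97M-V/def2-TZVP//B3LYP-D3(BJ)/def2-SVP in the gas phase. The product end comes with a reaction energy of 76.7 kcal/mol in electronic energy between the minima at the two ends of the path at ωB97M-V/def2-TZVP//B3LYP-D3(BJ)/def2-SVP in the gas phase. Against the starting level, going from B3LYP-D3(BJ)/def2-SVP to ωB97M-V/def2-TZVP//B3LYP-D3(BJ)/def2-SVP, in electronic energy in the gas phase, lowers the barrier, counted from the minimum at the reactant end of the path, by 2.4 kcal/mol.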